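Look with me at the two reactants, `CC(C)[C:5]1=[CH:6][CH2:1][C:8](=O)[O:2][C@H:7]1C` and `Cc1ccc([C:5]2=[CH:6][CH2:1][C:8](=O)[O:2][C@@H:7]2C)cc1`. Each is a six-membered ring with an ester group built into it. Now walk round the ring. C8 is the carbonyl carbon, bonded to the ring oxygen O2 and to the methylene carbon C1. O2 leads on to C7, which carries a methyl group, and C7 is bonded to C5. C5 holds a double bond to C6, and C6 closes the ring at C1.

What has to happen here? You can read it off the reaction, `CC(C)[C:5]1=[CH:6][CH2:1][C:8](=O)[O:2][C@H:7]1C>>CC(C)/[C:5]([CH:6]=[CH2:1])=[CH:7]\C.O=[C:8]=[O:2]`. Two bonds must break, C1-C8 and C7-O2, and C8 leaves with O2 as carbon dioxide. C5-C7 rises to a double bond, and so do C1-C6 and C8-O2, while C6-C5 drops to a single bond.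

Where is the change between the two members? On C5: an isopropyl group in one, a 4-methylphenyl group in the other. C5 belongs to neither breaking bond, yet it stands right next to C7, which holds one of them. So the group sits beside a reacting atom, on an atom whose own bonds change order. Does the swap touch the barrier, and in which direction? Does it reach the bonds that break?

What follows is electronic energy at ωB97M-V/def2-TZVP on geometries from B3LYP-D3(BJ)/def2-SVP in the gas phase wherever nothing else is named, with each barrier counted from the minimum at the reactant end of the path. How high is each barrier, then? From the isopropyl member to the 4-methylphenyl member the barrier in electronic energy above the minimum at the reactant end of the path at ωB97M-V/def2-TZVP//B3LYP-D3(BJ)/def2-SVP in the gas phase goes down by 2.1 kcal/mol, from 43.0 kcal/mol to 40.9 kcal/mol.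

Now open up each transition state. Charges are IAO charges and bond orders are Wiberg bond orders in the IAO basis, at B3LYP-D3(BJ)/def2-SVP. The group stands one atom from C7. The bond to ask about is therefore C7-O2, with C1-C8 beside it. How do the two stand with the isopropyl group on C5? C7-O2 is further along than C1-C8 at the transition state of the isopropyl member. And with the 4-methylphenyl group there? C7-O2 is further along than C1-C8 at the transition state of the 4-methylphenyl member. Where on the path do you find these saddle points? The transition state is central in both members.

Put the distances and the charges of the reacting atoms side by side, and the two members are about the same in the C1-C8 distance, the C7-O2 distance, the charge on C1, the charge on C7, the charge on O2 and the charge on C8, all at the transition state.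

Where does the step end? In each case at a diene carrying the group on C5, plus carbon dioxide, and the reaction energy in electronic energy between the minima at the two ends of the path at ωB97M-V/def2-TZVP//B3LYP-D3(BJ)/def2-SVP in the gas phase for the 4-methylphenyl member, 0.8 kcal/mol, is lower than that for the isopropyl member, 4.1 kcal/mol.

How far does the effect hang on the method? The isopropyl member has a barrier of 36.9 kcal/mol in electronic energy above the minimum at the reactant end of the path at B3LYP-D3(BJ)/def2-SVP in the gas phase for the isopropyl member. The 4-methylphenyl member has a barrier of 35.2 kcal/mol in electronic energy above the minimum at the reactant end of the path at B3LYP-D3(BJ)/def2-SVP in the gas phase for the 4-methylphenyl member.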